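The forecaster saw the structures, the list of bonds that change and the medium, while the numbers of the calculation stayed hidden from it. The step as drawn is `C[C@@H](C(N)=O)[N@H+:4](Cc1ccc(OCc2cccc(F)c2)cc1C1CC1)[C@:1](Oc1ccccc1)(OC(C)(C)C)[O-:2].[c:7]1(cccc[nH:9]1)=[O:3]>>c1cccc(c1)O[C@@:1]([N:4]([C@@H](C)C(=O)N)Cc1ccc(OCc2cc(ccc2)F)cc1C1CC1)(OC(C)(C)C)[OH:2].[OH:3][c:7]1cccc[n:9]1`. What happens here is a proton relay by way of 2-pyridone which converts a zwitterionic tetrahedral adduct into the neutral form. In the substrate, N4 carries H4 and a positive charge, and C1 bears O2 with its negative charge, a phenoxy group and a tert-butoxy group. In the pyridone, N9 carries H9 and C7 carries O3. In the products, O2 carries the former H9 and O3 carries the former H4. Two bonds form, O2-H9 and H4-O3, and two break, N4-H4 and N9-H9.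

The forecaster reasoned that the pyridone should act as a bifunctional shuttle. It expected N9 to hand H9 to O2 while O3 took H4 from N4. The forecaster argued that a bare alkoxide beside an ammonium centre should be very unstable in the gas phase. It reasoned that losing this charge separation should ease the step. The forecaster thought that the motion should be mainly that of light atoms within a preorganised ring, so that heavy atoms should cost little. It also expected the loss of zero-point energy in the stretching modes to lower the free energy barrier further. The forecaster judged the alkoxide the strongest base present, and it expected H9 to reach O2 ahead of the other proton. That should leave the ring with anionic character, and its O3 should then pull H4 from N4. The forecaster pictured H4 at the highest point as short of the midpoint, nearer N4 than O3 and clearly stretched beyond a normal bond to nitrogen.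

The origin of the energies and geometries is a neural network potential named OrbMol v2. As for the energies, gas-phase free energy (low modes treated after Grimme, 1 atm and 298 K) is meant, counted from the reactant-side minimum; in that minimum the molecules form a single complex. The calculation shows a 5.1 kcal/mol barrier. The blind guess of 3.0 kcal/mol for the barrier lay 2.1 kcal/mol too low. For the step as a whole, the computed figure is a reaction energy of 2.1 kcal/mol, between the minima at either end, with the products together as one complex. The barrier counts from one arrangement and conformer of the partners, and a lower one is not ruled out.

The geometry comes next. Bond orders are Wiberg's, by GFN2-xTB. Take the hydrogen of the pyridone, H9. The reactant side has N9-H9 of length 1.04 Å at the path's start, and the transition state has N9-H9 measuring 1.55 Å in the transition structure. Beside this length stands N9-H9 with a bond order of 0.18. On the side of the substrate, the transition state has an O2-H9 separation of 1.05 Å at the saddle point and O2-H9 with a bond order of 0.67. The product side has O2-H9 at 1.00 Å at the product end. Two carbon-oxygen bonds belong to the same picture, with C1-O2 with a bond order of 1.07 in the transition state and O3-C7 with a bond order of 1.30.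

Now the proton of the ammonium site, H4. The optimised transition state has N4-H4 with a bond order of 0.54 and H4-O3 with a bond order of 0.34. The reactant side has N4-H4 measuring 1.04 Å at the path's start, and the transition state has N4-H4 of length 1.20 Å at the transition state. The forecast of 1.17 Å for N4-H4 ended up 0.03 Å too short. On the oxygen side of this proton, the product has H4-O3 measuring 0.99 Å at the path's product end, and the transition state has H4-O3 of length 1.31 Å in the transition state. The guess of 1.40 Å for H4-O3 lay 0.09 Å too long. The potential mimics ωB97M-V with def2-TZVPD. To match DFT on similar steps, the energy of the saddle point was lowered by three tenths of a kcal/mol.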